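The reactant `CC(=O)[CH:2]1[CH:9]2[O:4][C:7]21C` is built from two three-membered rings that share one edge. One ring holds C2, C9 and C7; the other is the epoxide of C9, O4 and C7. C2 carries an acetyl group and a hydrogen. C9 carries only a hydrogen. C7 has no hydrogen: it bears a methyl group and is bonded to O4. The product `CC(=O)/[CH:2]=[CH:9]/[C:7](C)=[O:4]` is an open chain with a ketone at each end of a carbon-carbon double bond. To get there, C7-C2 breaks and C9-O4 breaks, while C2-C9 rises to a double bond and C7-O4 rises to a double bond. The four reacting atoms form a ring of four in the transition state.

From the structures alone, the forecaster reasoned that opening two fused small rings and gaining two conjugated double bonds should release much energy, so that the transition state should come early. The forecaster argued that cleavage of C7-C2 would leave developing character on C2, which the neighbouring acetyl group could spread out, and on C7, which the methyl group and O4 would support. Cleavage of C9-O4 would, in the forecaster's view, leave C9 and O4 unsupported. It therefore expected C7-C2 to change before C9-O4, and it expected the path to run in two stages, with the epoxide opening only in the second. The forecaster thought that these same features should keep the barrier from growing large.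

Two conventions are needed for the walk along the path: energies are given in electronic energy at B3LYP-D3(BJ)/def2-SVP in the gas phase, unless something else is named, and a barrier is counted from the minimum at the reactant end of the path, and bond orders are Wiberg bond orders in the IAO basis.

The place to look at is the top of the profile, where both breaking bonds can be inspected side by side: at 24% of the stretch of the path in which the bonds change the electronic energy at B3LYP-D3(BJ)/def2-SVP in the gas phase is 16.1 kcal/mol above the minimum at the reactant end of the path, with C7-C2 at 1.74 Å (bond order 0.62), C9-O4 at 1.85 Å (0.63). On the location of the saddle point, the blind forecast that the transition state would be early holds: judged by how far the bond changes have come, the transition state is early. On the sequence of the two cleavages, the forecast that C7-C2 would change before C9-O4 along the path stays open: the calculation does not settle it.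

The height of the profile comes next. The calculation gives a 16.1 kcal/mol barrier in electronic energy above the minimum at the reactant end of the path at B3LYP-D3(BJ)/def2-SVP in the gas phase. A single-point energy on the same geometries gives a 19.9 kcal/mol barrier in electronic energy above the minimum at the reactant end of the path at ωB97M-V/def2-TZVP//B3LYP-D3(BJ)/def2-SVP in the gas phase. On the height, the blind forecast of 22.0 kcal/mol for the barrier in electronic energy above the minimum at the reactant end of the path at B3LYP-D3(BJ)/def2-SVP in the gas phase came out 5.9 kcal/mol too high.

Beyond the saddle point the question is what remains of the two ring bonds once the chain has opened. Near the product end of the stretch the calculation places the atoms as follows: at 99% of the stretch of the path in which the bonds change the electronic energy at B3LYP-D3(BJ)/def2-SVP in the gas phase is -32.4 kcal/mol above the minimum at the reactant end of the path, with C7-C2 at 2.34 Å (bond order 0.05), C9-O4 at 2.25 Å (0.11). What remains to be settled is whether the path between these two points shows one phase of bond change or two. On the shape of the path, the blind forecast that the path would run in two stages does not hold: along the path the bonds change in one stage.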